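In `[O-:8][N+:7]#[C:2]C1CC1` the carbon C2 carries a cyclopropyl ring and is tied through N7 to the terminal oxygen O8, which bears the formal negative charge. In `CO/[CH:5]=[CH:9]/C#N` the alkene carbon C5 holds a methoxy group and its neighbour C9 holds a cyano group, the two groups trans across the double bond.

What must happen to reach `CO[C@H:5]1[O:8][N:7]=[C:2](C2CC2)[C@@H:9]1C#N`? C2-C9 forms and O8-C5 forms. The C2-N7 triple bond drops to a double bond, and C9-C5 drops to a single bond. At the transition state the reacting atoms form a ring of five atoms.

How high should the climb be? The forecaster reasoned that the methoxy group would steady positive character at C5, and that the cyano group would take up negative character at C9. It reasoned that this pairing should bring the barrier somewhat below that of an unactivated alkene. The cyclopropyl group was expected to change little. For the reaction energy the forecaster argued that pi bonds would be traded for two new sigma bonds, so it expected a strong release of energy, and it expected no extra stabilisation from the substituents.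

An energy needs its convention: the level is ωB97M-V/def2-TZVP//B3LYP-D3(BJ)/def2-SVP in the gas phase and the energies are given in electronic energy, unless something else is named; a barrier is counted from the separated molecules.

For the saddle point the calculation finds a barrier of 11.0 kcal/mol in electronic energy above the separated molecules at ωB97M-V/def2-TZVP//B3LYP-D3(BJ)/def2-SVP in the gas phase. The blind forecast of 12.0 kcal/mol for the barrier in electronic energy above the separated molecules at ωB97M-V/def2-TZVP//B3LYP-D3(BJ)/def2-SVP in the gas phase was 1.0 kcal/mol too high, which counts as a hit. On the energy of the product side, the blind forecast of -45.0 kcal/mol for the reaction energy in electronic energy between the separate, relaxed molecules of the two sides at ωB97M-V/def2-TZVP//B3LYP-D3(BJ)/def2-SVP in the gas phase was 2.0 kcal/mol too high, which counts as a hit.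

What does the same saddle point give in other kinds of energy? With vibrations at their ground level, going from electronic energy to electronic energy with zero-point energy at B3LYP-D3(BJ)/def2-SVP in the gas phase moves the barrier, counted from the separated molecules, by 0.4 kcal/mol, which counts as about the same. One step on, going from electronic energy to enthalpy at B3LYP-D3(BJ)/def2-SVP in the gas phase moves the barrier, counted from the separated molecules, by 0.1 kcal/mol, which counts as about the same.

The free energy is the next kind. Here going from electronic energy to free energy (harmonic, 1 atm) at B3LYP-D3(BJ)/def2-SVP in the gas phase raises the barrier, counted from the separated molecules, by 12.6 kcal/mol. With the low modes handled separately, the computed value is a barrier of 24.4 kcal/mol in free energy (low modes after Grimme, 1 atm) above the separated molecules at ωB97M-V/def2-TZVP//B3LYP-D3(BJ)/def2-SVP in the gas phase.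

The standard state of a free energy names the concentration or pressure at which every species is counted, and for dissolved species the usual choice is one mole per litre.

On that footing the climb comes out as a barrier of 22.5 kcal/mol in free energy (low modes after Grimme, 1 M) above the separated molecules at ωB97M-V/def2-TZVP//B3LYP-D3(BJ)/def2-SVP in the gas phase.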